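Start with me at the reactant end of the path, where every bond stands as drawn: `Cl[C@H:3]1[CH2:4][CH:9]=[N:5]1>>Cl/[CH:3]=[N:5]\[CH:9]=[CH2:4]`. The step drawn here, read from left to right, is a four-electron ring opening of a 1-azetine.

What do you see on the left? The reactant is a four-membered ring. Walk round it and you meet C3, C4, C9 and N5. C3 carries the chlorine and one hydrogen, and it is drawn as a stereocentre. C4 is a methylene group, joined to C3 and to C9. C9 and N5 share the double bond, and N5 closes the ring back to C3.

Now the right-hand side. What is it? An open chain: the chlorine still sits on C3, C3 is joined to N5, N5 to C9, and C9 to C4, which is now a methylene end. Count the hydrogens and you find that none has moved: C3 has one, C4 has two, C9 has one.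

So which bonds change? C4-C3 breaks. N5-C3 rises to a double bond. C4-C9 rises to a double bond. C9-N5 drops to a single bond. That makes one bond broken and three others changing their order, and C3 is a stereocentre no longer.

We need two conventions for the walk along the path. What follows is electronic energy at B3LYP-D3(BJ)/def2-SVP in the gas phase wherever nothing else is named, with each barrier counted from the minimum at the reactant end of the path. By bond order is meant the Wiberg bond order in the IAO basis, by charge the IAO charge.

Keep your eye on C4-C3, the bond that breaks. 2% into the stretch of the path in which the bonds change, the electronic energy at B3LYP-D3(BJ)/def2-SVP in the gas phase stands at 16.0 kcal/mol above the minimum at the reactant end of the path; C4-C3 is 1.78 Å long (bond order 0.93).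

Where does the transition state lie? The transition state lies at 50% of the stretch of the path in which the bonds change.

How high does the path stand there? The climb comes out as a 41.1 kcal/mol barrier in electronic energy above the minimum at the reactant end of the path at B3LYP-D3(BJ)/def2-SVP in the gas phase, and beside it stands a 45.0 kcal/mol barrier in electronic energy above the minimum at the reactant end of the path at ωB97M-V/def2-TZVP//B3LYP-D3(BJ)/def2-SVP in the gas phase.

And what kind of transition state is this? Judged by how far the bond changes have come, the transition state is central.

At what point has C4-C3 changed by half? C4-C3 is half changed at 53% of the stretch of the path in which the bonds change.

In how many stages do the bonds change? Along the path the bonds change in one stage.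

Then go past the transition state and look at C4-C3 once more. 97% into the stretch of the path in which the bonds change, the electronic energy at B3LYP-D3(BJ)/def2-SVP in the gas phase stands at 18.7 kcal/mol above the minimum at the reactant end of the path; C4-C3 is 2.48 Å long (bond order 0.12). The point at 97% of that stretch is not the path's end: its energy stands 30.4 kcal/mol above the minimum at the product end of the path. The calculation gives a reaction energy of -11.7 kcal/mol in electronic energy between the minima at the two ends of the path at B3LYP-D3(BJ)/def2-SVP in the gas phase.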